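Take the bonds that have to be made and broken in `c1ccc(O[C@H:6]2[CH:2]=[CH:7][O:9]2)cc1>>c1ccc(O/[CH:6]=[CH:2]/[CH:7]=[O:9])cc1`, and read them off the labels with me. O9-C6 breaks, and that is the only bond that goes. You will find no new bond between atoms that were apart; what gets made here is extra bond order on bonds already there. O9-C7 rises to a double bond. C2-C6 rises to a double bond. C7-C2 drops to a single bond.

Now look at the left-hand structure again. Its ring has four atoms: C6, C2, C7 and O9. The phenoxy group stands on C6, and C6 also carries one hydrogen. C2 and C7 share the ring's double bond, and O9 bridges C7 and C6. On the right-hand side the ring is gone, and you can trace an open chain from the phenoxy oxygen through C6, C2 and C7 out to O9, which ends the chain as a carbonyl oxygen. As drawn, from left to right, this step is a four-electron ring opening of a 2H-oxete.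

Three things are open for you: how high the barrier is, where the transition state lies, and how many stages the path has. Let us walk it from the reactant end and take each as we arrive. Before any number, note the ground rules. What follows is electronic energy at B3LYP-D3(BJ)/def2-SVP in the gas phase wherever nothing else is named, with each barrier counted from the minimum at the reactant end of the path. Bond orders are Wiberg bond orders in the IAO basis.

Put your eye on O9-C6, the bond that breaks. At 22% of the stretch of the path in which the bonds change the electronic energy at B3LYP-D3(BJ)/def2-SVP in the gas phase is 6.7 kcal/mol above the minimum at the reactant end of the path, with O9-C6 at 1.73 Å (bond order 0.68).

Now to your questions. How many stages does the path have? The path has a single stage. Where does the transition state lie? The transition state lies at 52% of the stretch of the path in which the bonds change. How far have the bond changes come there? Judged by how far the bond changes have come, the transition state is central. And O9-C6 itself, where along the stretch does it stand at the midpoint of its change? O9-C6 reaches half of its change at 51% of the stretch of the path in which the bonds change. How high is the barrier? The climb comes out as a 10.7 kcal/mol barrier in electronic energy above the minimum at the reactant end of the path at B3LYP-D3(BJ)/def2-SVP in the gas phase. A second calculation on the same geometry gives a 13.9 kcal/mol barrier in electronic energy above the minimum at the reactant end of the path at ωB97M-V/def2-TZVP//B3LYP-D3(BJ)/def2-SVP in the gas phase.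

Carry on past the saddle point and keep watching O9-C6, the bond the ring loses in this step. At 96% of the stretch of the path in which the bonds change the electronic energy at B3LYP-D3(BJ)/def2-SVP in the gas phase is 1.3 kcal/mol above the minimum at the reactant end of the path, with O9-C6 at 2.31 Å (bond order 0.12). The point at 96% of that stretch is not the path's end: its energy stands 31.0 kcal/mol above the minimum at the product end of the path. The step has a reaction energy in electronic energy between the minima at the two ends of the path at B3LYP-D3(BJ)/def2-SVP in the gas phase that comes to -29.7 kcal/mol.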